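Student: How much does the barrier of this step depend on the level of theory?

Tutor: Let us begin with the two molecules as drawn. In `O=[C:6]=[C:8](Cl)Cl`, the carbon C8 carries two chlorine atoms, and its neighbour C6 carries the oxygen. In `COC(C)(C)[C:9]#[CH:2]`, the alkyne carbon C9 carries a carbon with a methoxy group and two methyl groups on it, while C2, the other alkyne carbon, carries a hydrogen. The whole step reads `O=[C:6]=[C:8](Cl)Cl.COC(C)(C)[C:9]#[CH:2]>>COC(C)(C)[C:9]1=[CH:2][C:8](Cl)(Cl)[C:6]1=O`.

As drawn, from left to right, this step is a [2+2] cycloaddition of a ketene with an alkyne to a cyclobutenone.

Two bonds form, C8-C2 and C6-C9, and a ring of four carbon atoms closes in `COC(C)(C)[C:9]1=[CH:2][C:8](Cl)(Cl)[C:6]1=O`. C8-C6 drops to a single bond, and C2-C9 drops from a triple to a double bond.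

The saddle point of this step and the minima on both sides were optimised at B3LYP-D3(BJ)/def2-SVP. Every other level you will meet here is a single point on those same structures. Three questions are open. What does going to each other level do to the barrier at this saddle point? How high is the barrier at each level? And what is the reaction energy at each of them?

For the numbers that now come, here the level is B3LYP-D3(BJ)/def2-SVP in the gas phase, energies are told in electronic energy and a barrier is measured from the separated molecules, save where something else is named.

Take the shifts before the barriers, and start with the dispersion term. At B3LYP-D3(BJ)/def2-SVP, in electronic energy, the D3(BJ) dispersion term lowers the barrier, counted from the separated molecules, by 8.8 kcal/mol.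

Now the basis sets, one after another. With B3LYP-D3(BJ)/def2-SVP as the reference, B3LYP/6-31G(d)//B3LYP-D3(BJ)/def2-SVP gives a barrier, counted from the separated molecules, that is 7.5 kcal/mol higher, in electronic energy in the gas phase (this shift includes the effect of dropping the dispersion correction). The next basis set comes with the dispersion term in place. With B3LYP-D3(BJ)/def2-SVP as the reference, B3LYP-D3(BJ)/def2-TZVP//B3LYP-D3(BJ)/def2-SVP gives a barrier, counted from the separated molecules, that is 3.9 kcal/mol higher, in electronic energy in the gas phase.

A second functional closes the row. With B3LYP-D3(BJ)/def2-SVP as the reference, ωB97X-D/def2-TZVP//B3LYP-D3(BJ)/def2-SVP gives a barrier, counted from the separated molecules, that is 7.9 kcal/mol higher, in electronic energy in the gas phase.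

Now the barriers themselves, in the same order of levels. The calculation starts the row with a 9.8 kcal/mol barrier in electronic energy above the separated molecules at B3LYP-D3(BJ)/def2-SVP in the gas phase. Beside it stands an 18.6 kcal/mol barrier in electronic energy above the separated molecules at B3LYP/def2-SVP//B3LYP-D3(BJ)/def2-SVP in the gas phase. The first change of basis set brings a 17.3 kcal/mol barrier in electronic energy above the separated molecules at B3LYP/6-31G(d)//B3LYP-D3(BJ)/def2-SVP in the gas phase. The second brings a 13.7 kcal/mol barrier in electronic energy above the separated molecules at B3LYP-D3(BJ)/def2-TZVP//B3LYP-D3(BJ)/def2-SVP in the gas phase. The row ends with a 17.7 kcal/mol barrier in electronic energy above the separated molecules at ωB97X-D/def2-TZVP//B3LYP-D3(BJ)/def2-SVP in the gas phase.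

The reaction energies take the same order, from the two separate molecules on the left to the ring on the right. The row opens with a -59.4 kcal/mol reaction energy in electronic energy between the separate, relaxed molecules of the two sides at B3LYP-D3(BJ)/def2-SVP in the gas phase. Next comes a -52.6 kcal/mol reaction energy in electronic energy between the separate, relaxed molecules of the two sides at B3LYP/def2-SVP//B3LYP-D3(BJ)/def2-SVP in the gas phase. After it the calculation has a -55.2 kcal/mol reaction energy in electronic energy between the separate, relaxed molecules of the two sides at B3LYP/6-31G(d)//B3LYP-D3(BJ)/def2-SVP in the gas phase. Then there is a -52.3 kcal/mol reaction energy in electronic energy between the separate, relaxed molecules of the two sides at B3LYP-D3(BJ)/def2-TZVP//B3LYP-D3(BJ)/def2-SVP in the gas phase. The row ends with a -57.3 kcal/mol reaction energy in electronic energy between the separate, relaxed molecules of the two sides at ωB97X-D/def2-TZVP//B3LYP-D3(BJ)/def2-SVP in the gas phase.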